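As a bench chemist, I read the drawing from the radical outward: `Oc1ccc(c([c:2]1)N(C[CH:8]=[CH2:1])C(c1[nH]c2c(cc(c(c2OC)OC)OC)c1)=O)CCCl>>[C@H:8]1([c:2]2c(N(C1)C(=O)c1cc3cc(c(OC)c(c3[nH]1)OC)OC)c(ccc2O)CCCl)[CH2:1]`. On the left, C2 is the aromatic carbon with the unpaired electron. One ring neighbour carries the hydroxyl group and the other carries the amide nitrogen. The ring carbon beyond that nitrogen-bearing carbon has the chloroethyl group. The same nitrogen holds the allyl group through a methylene, and C8 is the inner alkene carbon, double-bonded to the terminal methylene C1. The amide carbonyl links the nitrogen to an indole with three methoxy groups. The step is a closure of a five-membered ring by an aryl radical on an allyl group.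

The bookkeeping is short. C8-C2 forms, and C1-C8 falls to a single bond. In the product, C1 carries the unpaired electron and C8 is drawn as a stereocentre. As drawn, no bond in the chloroethyl group, the hydroxyl group or the amide changes.

How close are C8 and C2 in the transition state, and how much has the alkene bond stretched there? The reactant has C1-C8 at 1.32 Å at the path's start. The transition state has C8-C2 at 2.28 Å at the saddle, alongside C1-C8 measuring 1.35 Å in the transition state. The product has C8-C2 of length 1.52 Å at the product end, alongside C1-C8 measuring 1.48 Å at the end of the path.

Now for the energies, where values are gas-phase electronic energy, counted from the minimum at the start of the path. A neural network potential named OrbMol v2 gave both geometries and energies. How high is the barrier for closing this ring? The calculation puts the step at a barrier of 3.5 kcal/mol. And where does the product stand against the reactant? The ring closure comes with a -32.9 kcal/mol reaction energy between the path's two minima. The barrier comes from one starting conformer. The potential imitates ωB97M-V with def2-TZVPD.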